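Which bonds change in this molecule, and what barrier does the calculation give for the step?

Let us look at which groups sit on the reacting atoms in the reaction as drawn: `CCOC(=O)c1ccc[c:7]([N+:1]#[C-:9])c1>>CCOC(=O)c1ccc[c:7]([C:9]#[N:1])c1`.

As drawn, from left to right, this step is a rearrangement of an isocyanide to a nitrile.

Start with the reactant, `[C-:9]#[N+:1][c:7]1cccc(C(=O)OCC)c1`. Its core is a benzene ring of six carbons, and that ring carries two substituents. One is an ethyl ester, joined to the ring through its carbonyl carbon. The other is the isocyano group, and this is where the chemistry of the step lies. The ring carbon that bears it is C7. One ring carbon, bearing hydrogen, stands between C7 and the ring carbon that bears the ester group.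

Now look at the reacting atoms one at a time. C7 is a ring carbon with two ring neighbours, and its third bond goes to N1. N1 carries a formal positive charge and is bonded to two atoms: C7 on one side and C9 on the other, with a triple bond to C9. C9 carries a formal negative charge. It is the end of the group, and the triple bond to N1 is its one connection.

Two bonds are involved in the change, and both of them are at C7. The C7-N1 bond breaks, and the C7-C9 bond forms. The ester group and the remaining ring atoms keep their bonds as drawn.

What is new in the product, `CCOC(=O)c1ccc[c:7]([C:9]#[N:1])c1`, is the C7-C9 bond: C7 now bears a cyano group through C9, N1 stands at the end of that group, and the drawing carries neutral atoms throughout.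

Both barriers count from the reactant at its lowest located minimum, at B3LYP-D3(BJ)/def2-SVP, with geometries and harmonic frequencies of that level, as an ideal gas at 298.15 K and 1 atm; in this class one molecule passes through the saddle point.

From electronic to Gibbs free energy a barrier adds three changes: zero-point energy, thermal enthalpy, and entropy times minus the temperature.

A correction of -1.4 kcal/mol leads from 42.2 kcal/mol in electronic energy to 40.8 kcal/mol in free energy.

Over 192 counted reactions of the class: a median of -1.5 kcal/mol, -1.9 kcal/mol to -1.3 kcal/mol for four in five; here it lies inside that range.

Taking 1.5 kcal/mol off the electronic barrier of each of these reactions gave the one in free energy to within 0.4 kcal/mol in at least four cases in five: the margin to keep.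

Here: 40.7 kcal/mol with the median correction, 40.8 kcal/mol by the calculation: 0.1 kcal/mol apart, inside the margin.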